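Notes to self on what "the barrier" means for one cycloaddition, `C=C/[CH:4]=[N+:2](/C)[O-:9].N#C[C:5]#[C:6]C#N>>C=C[C@@H:4]1[N:2](C)[O:9][C:6](C#N)=[C:5]1C#N`. Start with the drawing. In `C=C/[CH:4]=[N+:2](/C)[O-:9]` the carbon C4 carries a vinyl group and a hydrogen, N2 carries a methyl group and the formal positive charge, and O9 carries the formal negative charge. In `N#C[C:5]#[C:6]C#N` each of the alkyne carbons C5 and C6 carries a cyano group. C4-C5 forms and O9-C6 forms. The product `C=C[C@H:4]1[C:5](C#N)=[C:6](C#N)[O:9][N:2]1C` has a ring of five atoms as drawn, with the vinyl group still on C4 and both cyano groups on the ring double bond.

The forecaster reasoned that the two cyano groups would pull electron density out of the alkyne and bring its empty orbital down. It thought the other partner would have a filled orbital lying fairly high, with the vinyl group expected to extend conjugation. The forecaster argued that the symmetric alkyne should cost nothing in regiochemistry, and that the barrier should therefore lie below that of an alkyne lacking such groups. For the reaction energy the forecaster reasoned that two strong sigma bonds would replace weaker pi bonding. It expected the vinyl group's lost conjugation to temper the release a bit.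

Convention before any energy: unless something else is named, an energy here is an electronic energy at ωB97M-V/def2-TZVP on geometries from B3LYP-D3(BJ)/def2-SVP in the gas phase, and a barrier is counted from the separated molecules. For the climb itself the calculation finds a 4.3 kcal/mol barrier in electronic energy above the separated molecules at ωB97M-V/def2-TZVP//B3LYP-D3(BJ)/def2-SVP in the gas phase. The blind forecast of 11.0 kcal/mol for the barrier in electronic energy above the separated molecules at ωB97M-V/def2-TZVP//B3LYP-D3(BJ)/def2-SVP in the gas phase was 6.7 kcal/mol too high. The other side of the step comes out as a reaction energy of -48.7 kcal/mol in electronic energy between the separate, relaxed molecules of the two sides at ωB97M-V/def2-TZVP//B3LYP-D3(BJ)/def2-SVP in the gas phase. On that quantity, the blind forecast of -45.0 kcal/mol for the reaction energy in electronic energy between the separate, relaxed molecules of the two sides at ωB97M-V/def2-TZVP//B3LYP-D3(BJ)/def2-SVP in the gas phase was 3.7 kcal/mol too high.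

Now the kinds of energy, one by one. With zero-point energy I get a 5.1 kcal/mol barrier in electronic energy with zero-point energy above the separated molecules at ωB97M-V/def2-TZVP//B3LYP-D3(BJ)/def2-SVP in the gas phase. Next comes a 4.5 kcal/mol barrier in enthalpy above the separated molecules at ωB97M-V/def2-TZVP//B3LYP-D3(BJ)/def2-SVP in the gas phase. Then the free energy: going from electronic energy to free energy (harmonic, 1 atm) at B3LYP-D3(BJ)/def2-SVP in the gas phase raises the barrier, counted from the separated molecules, by 11.6 kcal/mol. The same saddle point then stands at a 15.9 kcal/mol barrier in free energy (harmonic, 1 atm) above the separated molecules at ωB97M-V/def2-TZVP//B3LYP-D3(BJ)/def2-SVP in the gas phase. Treating the low modes differently gives a 16.5 kcal/mol barrier in free energy (low modes after Grimme, 1 atm) above the separated molecules at ωB97M-V/def2-TZVP//B3LYP-D3(BJ)/def2-SVP in the gas phase. The standard state of a free energy for dissolved species is a fixed reference concentration of one mole per litre for every species, in place of a reference pressure. Quoted that way, the step has a 14.0 kcal/mol barrier in free energy (harmonic, 1 M) above the separated molecules at ωB97M-V/def2-TZVP//B3LYP-D3(BJ)/def2-SVP in the gas phase.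

Level next: keeping the structures of the saddle point and of the minima on both sides as B3LYP-D3(BJ)/def2-SVP gave them, the barrier in electronic energy above the separated molecules in the gas phase is 3.0 kcal/mol at B3LYP-D3(BJ)/def2-SVP, 0.5 kcal/mol at PBE0-D3(BJ)/def2-SVP, 6.5 kcal/mol at ωB97X-D/6-311+G(d,p) and 4.3 kcal/mol at ωB97M-V/def2-TZVP. Against the geometry's own level, going from B3LYP-D3(BJ)/def2-SVP to PBE0-D3(BJ)/def2-SVP//B3LYP-D3(BJ)/def2-SVP, in electronic energy in the gas phase, lowers the barrier, counted from the separated molecules, by 2.5 kcal/mol. Likewise, going from B3LYP-D3(BJ)/def2-SVP to ωB97X-D/6-311+G(d,p)//B3LYP-D3(BJ)/def2-SVP, in electronic energy in the gas phase, raises the barrier, counted from the separated molecules, by 3.4 kcal/mol.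

Solvent models come at the end. For acetonitrile, going from the gas phase to the SMD (solvation model based on density) continuum model of acetonitrile at B3LYP-D3(BJ)/def2-SVP, in electronic energy, lowers the barrier, counted from the separated molecules, by 1.5 kcal/mol. For toluene, going from the gas phase to the SMD (solvation model based on density) continuum model of toluene at B3LYP-D3(BJ)/def2-SVP, in electronic energy, moves the barrier, counted from the separated molecules, by 0.1 kcal/mol, which counts as about the same.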